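I start with what the forecaster had. It could see the structures, the bonds that change, the level and the medium. It could see no number of the calculation. I take the same drawing: `C[C:4]1(C)[CH:6]=[CH:1][C:3](c2ccncc2)=[CH:8][S:7]1>>C[C:4](C)=[CH:6]/[CH:1]=[C:3](/c1ccncc1)[CH:8]=[S:7]`

The step drawn here, read from left to right, is a six-electron ring opening of a 2H-thiopyran, in which the bond from sulfur to the saturated ring carbon breaks, to an open-chain thiocarbonyl compound with a cis middle double bond.

I read the drawing. The ring of the reactant has six atoms. Going round it, I meet S7, C4, C6, C1, C3 and C8. C4 carries two methyl groups. C3 carries the pyridyl group. S7-C4 breaks, and nothing forms in its place. S7-C8 rises to a double bond. C4-C6 rises to a double bond. C1-C3 rises to a double bond. C6-C1 drops to a single bond. C3-C8 drops to a single bond.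

Now the forecaster's reasoning. The forecaster reasoned that the whole difficulty would lie in stretching S7-C4. The forecaster thought the two methyl groups on C4 would stabilise that terminus and lower the barrier. The forecaster expected the pyridyl group on C3 to help mildly through conjugation in the open form. Against that, it reasoned that the thiocarbonyl group would bring only a weak pi bond in exchange for the ring single bond. The forecaster mistakenly thought the open form would also lose cyclic conjugation, but the ring has none to lose, because C4 is saturated. On the forecaster's reasoning, the step should be distinctly uphill in electronic energy. The forecaster concluded that an uphill step would have a product-like transition state. S7-C4 should then be stretched beyond a normal single bond. The forecaster expected a definite barrier height, a definite S7-C4 distance and a late transition state.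

Now the calculation. Energies come in here. Unless something else is named, an energy here is an electronic energy at ωB97X-D/def2-SVP on geometries from B3LYP-D3(BJ)/def2-SVP in the gas phase and a barrier is counted from the minimum at the reactant end of the path. I take the two ends of the path. The calculation gives a reaction energy of 23.5 kcal/mol at ωB97X-D/def2-SVP//B3LYP-D3(BJ)/def2-SVP in the gas phase, in electronic energy, between the minima at the two ends of the path.

How much does the medium matter for the climb? The barrier, counted from the reactant at its lowest located minimum, moves by 0.3 kcal/mol on the way from the gas phase into the SMD (solvation model based on density) continuum model of toluene, at B3LYP-D3(BJ)/def2-SVP, in electronic energy: the two values count as about the same. A second medium comes next. The barrier, counted from the reactant at its lowest located minimum, moves by 0.6 kcal/mol on the way from the gas phase into the SMD (solvation model based on density) continuum model of acetonitrile, at B3LYP-D3(BJ)/def2-SVP, in electronic energy: the two values count as about the same.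

Now the height itself. On the geometries optimised at B3LYP-D3(BJ)/def2-SVP, the saddle point's and those of the minima on both sides, the barrier in electronic energy above the minimum at the reactant end of the path in the gas phase comes to 23.7 kcal/mol at B3LYP-D3(BJ)/def2-SVP, 23.0 kcal/mol at B3LYP-D3(BJ)/6-31G(d), 30.5 kcal/mol at M06-2X/def2-TZVP, 27.8 kcal/mol at PBE0-D3(BJ)/def2-SVP and 29.6 kcal/mol at ωB97X-D/def2-SVP. The blind forecast of 27.0 kcal/mol for the barrier in electronic energy above the minimum at the reactant end of the path at ωB97X-D/def2-SVP//B3LYP-D3(BJ)/def2-SVP in the gas phase turned out 2.6 kcal/mol too low.

I go to the bond that breaks. The optimised structures have an S7-C4 distance of 1.86 Å at the reactant end of the path and an S7-C4 distance of 2.69 Å at the transition state. The forecast of 2.45 Å for S7-C4 turned out 0.24 Å too short.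

How does the path run? Along the path the bonds change in one stage.

Now the atoms and the bonds. By bond order is meant the Wiberg bond order in the IAO basis, by charge the IAO charge, at B3LYP-D3(BJ)/def2-SVP. Sulfur comes with a charge of 0.18 e on S7 at the reactant end of the path and a charge of -0.06 e on S7 at the transition state. On the carbon side I read a charge of -0.01 e on C4 at the reactant end of the path and a charge of 0.13 e on C4 at the transition state.

The breaking bond stands as S7-C4 with a bond order of 0.24. Then come S7-C8 with a bond order of 1.60, C4-C6 with a bond order of 1.47 and C1-C3 with a bond order of 1.39. I also read C6-C1 with a bond order of 1.37 and C3-C8 with a bond order of 1.30. S7-C4 stands at 78% of its change in bond order.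

As for the place of the saddle point along the path, the blind forecast that the transition state would be late holds: this is a late transition state.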